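How high is the barrier for moving a fluorinated aryl group from boron to palladium in this neutral complex? The drawing gives the step: `[Pd+:5]([c:1]1c2nc(nc(CC)n2nc1-c1ccccc1)C)(<-[OH:6][B-:3]([c:2]1ccc(F)cc1)(O)O)<-[P:4](C1CCCCC1)(C1CCCCC1)C1CCCCC1>>[Pd:5](<-[P:4](C1CCCCC1)(C1CCCCC1)C1CCCCC1)(<-[OH:6][B:3](O)O)([c:2]1ccc(F)cc1)[c:1]1c(nn2c(nc(C)nc21)CC)-c1ccccc1`. The step is an aryl transfer from boron to palladium (a transmetalation). At the outset Pd5 carries a formal positive charge and holds C1 of a fused pair of rings with several ring nitrogens, a phenyl group on the neighbouring carbon, and an ethyl and a methyl group on the far ring. Pd5 also holds P4 and O6, and O6 links the metal to B3. B3 carries a formal negative charge and holds O6, two hydroxyl groups and C2 of a phenyl ring with fluorine para to C2. At the finish Pd5 is formally neutral and holds C1, C2, P4 and O6, while B3 holds O6 and the two hydroxyl groups. The neural network potential OrbMol v2 provided both geometries and energies. P4 belongs to tricyclohexylphosphine. At the start C2 is bound to B3 and already reaches the fourth site on Pd5. Pd5-C2 forms and C2-B3 breaks.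

The forecaster read the step as internally charge-neutralising, a formally cationic palladium meeting a formally anionic borate. It took the electron-rich aryl on B3 to be already held against the metal through C2, opposite the strongly donating phosphine, with the O6 bridge keeping Pd5, O6, B3 and C2 together, and judged that the remaining work was mainly to stretch C2-B3 while C2 slid into a true sigma bond to Pd5. It held that the fluorine slightly reduced the nucleophilicity of C2 while the tetrahedral borate remained a good donor, and that the bulky phosphine and the crowded fused heteroaryl on C1 added some strain, which favoured release of the load on boron. An intramolecular, pre-organised path suggested a modest barrier to it, and a compact saddle point with C2 bridging palladium and boron, the forming bond only slightly longer than a finished one and the breaking bond well stretched. For the product it counted a strong palladium-aryl bond, neutral trigonal boric acid weakly held through O6 opposite C1, and the loss of charge separation, especially favourable in the gas phase. Weak oxygen attachment opposite the aryl and two mutually adjacent carbon ligands offset part of that gain, and it committed to moderate exothermicity.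

The calculation follows the path from the first minimum over one saddle point to the second. The two bonds in play come first. Pd5-C2 is 2.34 Å at the outset, 2.14 Å at the top and 2.04 Å at the finish. C2-B3 is 1.65 Å at the outset and 2.04 Å at the top. On the forming bond at the transition state the forecaster named 2.22 Å, which is 0.08 Å too long. For the breaking bond at the saddle point the forecast stood at 1.97 Å, 0.07 Å too short. The surroundings of the metal and of boron follow. At the top C2 stands opposite P4, and O6 opposite C1. At the outset Pd5-C1 is 1.97 Å, at the top 1.98 Å, at the finish 1.97 Å. Pd5-P4 is 2.27 Å at the outset, 2.33 Å at the top and 2.39 Å at the finish. The angle C2-Pd5-O6 runs from 68° at the outset to 81° at the top and to 88° at the finish. At the outset the sum of the three oxygen-boron-oxygen angles at B3 is 328°, at the top 343°, at the finish 360°.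

Gas-phase electronic energy is meant, counted from the starting minimum, except where stated. The path passes through a saddle point 12.7 kcal/mol above the start in electronic energy. The path was followed from one starting conformer. For the barrier in electronic energy the forecast came to 10.0 kcal/mol, 2.7 kcal/mol too low. The thermal treatment gives a free energy barrier of 12.4 kcal/mol at 298 K (low modes treated after Grimme). The profile also contains a barrier of 14.2 kcal/mol in electronic energy for the way back. The potential aims to copy ωB97M-V in def2-TZVPD. The second minimum sits 1.5 kcal/mol below the first in electronic energy. The free energy of the step at 298 K comes to -2.3 kcal/mol. For the end minus the start in electronic energy the forecast was -14.0 kcal/mol, 12.5 kcal/mol too low. No further arrangement of the groups round palladium was computed.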